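`C=[C:4]1[N:5]2[C:7](=O)OC[CH:2]12`

The drawing puts a methylene group on C4, a carbonyl oxygen and a ring oxygen on C7, and a ring methylene group plus one hydrogen on C2: `C=[C:4]1[N:5]2[C:7](=O)OC[CH:2]12>>C=[C:4]=[N:5][CH:2]1CO[C:7]1=O`. This step is classed by the bonds that change in it: a carbon-carbon bond forms, a carbon-carbon bond breaks, a carbon-nitrogen bond breaks and a carbon-nitrogen single bond becomes a double bond; the other members are steps that start from one molecule, taken from two public data sets and computed anew, that share this pattern. Of a structure only the changing bonds, and which of them have an atom in common, decide on membership; 10 non-hydrogen atoms is the largest member's size. The reactant is a small bicycle, a methyleneaziridine fused to a cyclic carbamate, and neither structure carries a formal charge. The three-membered ring holds C2, C4 and N5. The five-membered ring holds N5, C7, the ring oxygen, the ring methylene carbon and C2. The two rings share C2, N5 and the bond between them, and N5 has three neighbours, all of them ring atoms: C2, C4 and C7. Two bonds break: C2-C4 in the three-membered ring and N5-C7, the link between nitrogen and carbonyl in the carbamate. C2-C7 forms, and N5-C4 rises to a double bond. At the saddle point the reacting atoms C2, C4, N5 and C7 form a ring of four atoms. The product has a new four-membered lactone ring, made of C2, C7, the ring oxygen and the ring methylene carbon. C7 now bears C2 in place of N5, C2 bears N5 as its one substituent outside the ring, and C4, double-bonded on both sides, is the middle carbon of a ketenimine. The two barriers are taken from the minimum at the reactant end of the path; one level serves throughout, B3LYP-D3(BJ)/def2-SVP, for geometries and harmonic frequencies too; free energies are for an ideal gas at 1 atm, 298.15 K; in this class one molecule passes through the saddle point. A free energy of activation holds more than the electronic barrier: the changes in zero-point energy and thermal enthalpy, and the entropy change times minus the temperature. A correction of -3.3 kcal/mol leads from this step's barrier of 75.5 kcal/mol in electronic energy to 72.2 kcal/mol in free energy. By itself the entropy term is -0.5 kcal/mol: on one molecule's way to the saddle point, translation and nearly all rotation stay as they were. In the 151 steps counted for this class the median correction is -3.0 kcal/mol, four in five from -4.1 kcal/mol to -1.5 kcal/mol; this step's correction lies inside that range. On a further step of the class take 3.0 kcal/mol off the electronic barrier and keep a margin of 1.5 kcal/mol: that held in at least four of five counted steps. The rule's answer for this step is 72.5 kcal/mol, the calculated barrier 72.2 kcal/mol; they part by 0.3 kcal/mol: inside the margin.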